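`CC/[CH:5]=[N+:1](/C)[O-:2].N#CC[C:6]#[CH:3]>>CC[C@@H:5]1[N:1](C)[O:2][C:6](CC#N)=[CH:3]1`

`C=C/[CH:5]=[N+:1](/C)[O-:2].N#CC[C:6]#[CH:3]>>C=C[C@H:5]1[N:1](C)[O:2][C:6](CC#N)=[CH:3]1`

Taken from left to right as drawn, the one reaction is a 1,3-dipolar cycloaddition of a nitrone to an alkyne and so is the other.

The single change between the two structures is the group on C5: an ethyl group in the ethyl member, a vinyl group in the vinyl member. On the left-hand side of each reaction stand two molecules. One is the nitrone, with a double bond C5-N1, a positive formal charge on N1, a negative formal charge on O2 and a methyl group on N1. The other is the alkyne, with a triple bond C3-C6, a hydrogen on C3 and a cyanomethyl group on C6. On the right-hand side stands one molecule, a five-membered ring of C5, N1, O2, C6 and C3, free of formal charges. Two bonds are new in both members: C5-C3 and O2-C6. C5-N1 drops to a single bond, and C3-C6 drops to a double bond. The changed group is attached directly to C5 on each side, an atom whose bonds change: on the left-hand side at the carbon end of the nitrone, on the right-hand side at the ring carbon between N1 and C3.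

For both members the reaction energy is taken between the separate, relaxed molecules of the two sides, right-hand side less left-hand side; neither the kind of energy nor the level changes: each number is an electronic reaction energy at B3LYP-D3(BJ)/def2-SVP; the four numbers rest on the structures optimised in the gas phase; two reaction energies within 1.0 kcal/mol of each other are too close to call; otherwise the more negative one is named as the lower. In the gas phase, -53.0 kcal/mol is computed as the reaction energy of the ethyl member, -46.3 kcal/mol as that of the vinyl member; the difference comes to 6.7 kcal/mol, and the lower value belongs to the ethyl member. The ethyl member has a reaction energy of -47.0 kcal/mol in a conductor-like polarizable continuum model of acetonitrile, the vinyl member one of -40.1 kcal/mol: a difference of 6.9 kcal/mol, and the ethyl member lies lower. On paper, the vinyl member's reaction forwards and the ethyl member's backwards add up to an exchange, whose energy is the vinyl member's reaction energy less the ethyl member's. Between the gas phase and the conductor-like model of acetonitrile the shifts in reaction energy are +6.0 kcal/mol for the ethyl member, +6.2 kcal/mol for the vinyl member; with its sign, the difference is +6.7 kcal/mol before and +6.9 kcal/mol after the change, 0.2 kcal/mol apart. For 301 pairs from 307 reactions of the class, one reaction energy shifts by 5.4 kcal/mol and a pair's difference by 0.4 kcal/mol (median sizes); in eight pairs out of ten the difference changes by 1.0 kcal/mol at most; of 193 pairs with a lower member in the gas phase, that member is still the lower in the conductor-like model of acetonitrile in 174, the other one in none, and the call is too close in 19; that count includes this pair. For one more pair from the class, take the difference in the conductor-like model of acetonitrile to be its value in the gas phase: within 1.0 kcal/mol of that value eight times out of ten; the ranking is kept in 174 of 193 ranked pairs; single reaction energies are shifted at least twice as much, 5.4 kcal/mol against 0.4 kcal/mol in the median; the accuracy of the continuum model is not what these counts test. Carried over unchanged, this pair's difference would be off by 0.2 kcal/mol, within the 1.0 kcal/mol allowed; the ethyl member stays the lower member, in the gas phase and in the conductor-like model of acetonitrile.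

How often such an estimate holds was counted on some computed cases of the class; for further cases it may hold less often.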